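How far must two new bonds advance, and how much free energy must be paid, before a nitrile oxide and an alkene become one ring?

The step as drawn is `c1csc([C:4]#[N+:5][O-:2])c1.C[C:6](C)=[CH:3]C(F)(F)F>>C[C:6]1(C)[C:4](c2cccs2)=[N:5][O:2][C@@H:3]1C(F)(F)F`. The step drawn here, read from left to right, is a 1,3-dipolar cycloaddition of a nitrile oxide to an alkene. Partner A is `[O-:2][N+:5]#[C:4]c1cccs1`, which bears O2, C4 and N5, and partner B is `C[C:6](C)=[CH:3]C(F)(F)F`, which bears C3 and C6.

What do the structures demand? Two bonds form, C4-C6 and O2-C3, and these close a five-membered ring of C3, C6, C4, N5 and O2. C6-C3 drops to a single bond, and C4-N5, drawn triple in partner A, is drawn double in the product.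

What sits on the reacting atoms? C4 carries the thiophene ring through one of its carbons. C6 carries two methyl groups, while C3 carries one hydrogen and the trifluoromethyl group. Do two such different alkene ends reach the transition state on equal terms?

How long are the new bonds there? The optimised structure has lengths of 2.20 Å for C4-C6 and 2.21 Å for O2-C3 at the transition state. For comparison, the path closes with C4-C6 measuring 1.53 Å at the product end of the path and O2-C3 measuring 1.43 Å.

How far has each bond come? For this question, by bond order is meant the Wiberg bond order in the IAO basis, by charge the IAO charge, at B3LYP-D3(BJ)/def2-SVP. The bond order of C4-C6 at the transition state, 0.30, and that of O2-C3, 0.26, are about the same. C4-C6 has covered 32% of the way to its product bond order at the transition state, and O2-C3 has covered 27% of the way to its product bond order. Among the bonds already present, the same structure has C4-N5 with a bond order of 2.01, C6-C3 with a bond order of 1.53 and O2-N5 with a bond order of 1.41.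

Where between reactant and product does this point lie? The two forming bonds have made 29% of their change in bond order on average, and the transition state is early. Is there a stop on the way? Along the path the bonds change in one stage.

Which partner gives electrons? The calculation places a net charge of -0.01 e on partner A at the transition state and a net charge of 0.01 e on partner B at the transition state. The frontier orbitals offer two possible directions of flow, and in the computed orbitals the gap from the HOMO of partner A to the LUMO of partner B at B3LYP-D3(BJ)/def2-SVP, 5.8 eV, and the gap from the HOMO of partner B to the LUMO of partner A at B3LYP-D3(BJ)/def2-SVP, 5.7 eV, are about the same.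

How high is the barrier? Unless the sentence names something else, read every energy as free energy (harmonic, 1 atm) at ωB97M-V/def2-TZVP on geometries from B3LYP-D3(BJ)/def2-SVP in the gas phase and every barrier as measured from the separated molecules. The climb comes out as a 30.2 kcal/mol barrier above the separated molecules, in free energy (harmonic, 1 atm) at ωB97M-V/def2-TZVP//B3LYP-D3(BJ)/def2-SVP in the gas phase.

What does it cost to bend each partner into shape? In the calculation, the electronic distortion energy of partner B at B3LYP-D3(BJ)/def2-SVP in the gas phase, 8.2 kcal/mol, is smaller than that of partner A, 21.3 kcal/mol. For the saddle point as a whole, the 21.3 kcal/mol of electronic energy to distort partner A, the 8.2 kcal/mol of electronic energy to distort partner B and the electronic interaction energy of -18.8 kcal/mol between them add up to the barrier of 10.7 kcal/mol in electronic energy above the separated molecules at B3LYP-D3(BJ)/def2-SVP in the gas phase.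

Where does the step end? The closed ring comes with a -27.2 kcal/mol reaction energy between the separate, relaxed molecules of the two sides, in free energy (harmonic, 1 atm) at ωB97M-V/def2-TZVP//B3LYP-D3(BJ)/def2-SVP in the gas phase.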